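I start at the reactant end, with both partners still whole. One is `c1ccc([N+:9](=[CH2:2])[O-:4])cc1`. Its N9 carries a phenyl ring, a formal positive charge, a double bond to the methylene carbon C2 and a single bond to the negatively charged O4. The other is `NC(=O)[CH:8]=[CH2:7]`. It has a double bond between the terminal methylene C7 and C8, and C8 bears the primary amide group.

Now the product, `NC(=O)[C@H:8]1[O:4][N:9](c2ccccc2)[CH2:2][CH2:7]1`. I read off a saturated ring of five atoms: C8, O4, N9, C2, C7. The amide group still stands on C8 and the phenyl ring still stands on N9.

I list what must change. C2-C7 forms. O4-C8 forms. C2-N9 drops to a single bond. C7-C8 drops to a single bond. N9 and O4 are drawn with a single bond on both sides, and I leave that one alone. The formal charges on N9 and O4 are gone in the product.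

The reacting atoms close a ring of five atoms at the transition state, and the calculation has it endo, with the amide carbonyl group s-cis to the reacting C7-C8 double bond.

What is open? How many stages does the path have? Where along the path does the transition state lie? How long are the two new bonds there? How high is the climb? And where does the energy stand when the ring is closed?

I take the stages as my starting question. In the calculation, the path runs in one stage. That settles what I walk through: a single climb and a single descent.

I need two conventions before I read any point of the path. For the bonds, by bond order is meant the Wiberg bond order in the IAO basis. For the energies, barriers are counted from the complex of the two partners; unless something else is named they are given in electronic energy, in the gas phase, at B3LYP-D3(BJ)/def2-SVP.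

Now the location of the top. On the computed path, the transition state lies at 45% of the stretch of the path in which the bonds change. By another yardstick, judged by how far the bond changes have come, the transition state is early.

I stop at that point and look at the two gaps, from C2 to C7 and from O4 to C8. What are the distances, and what bond orders go with them? Here, 45% into the stretch of the path in which the bonds change, the electronic energy at B3LYP-D3(BJ)/def2-SVP in the gas phase stands at 10.9 kcal/mol above the complex of the two partners; C2-C7 is 2.11 Å long (bond order 0.43), O4-C8 is 2.29 Å long (0.25).

That point also holds the height of the climb. The optimised saddle point has a barrier in electronic energy above the complex of the two partners at B3LYP-D3(BJ)/def2-SVP in the gas phase that comes to 10.9 kcal/mol. A single-point energy on the same geometry yields a barrier in electronic energy above the complex of the two partners at ωB97M-V/def2-TZVP//B3LYP-D3(BJ)/def2-SVP in the gas phase that comes to 14.7 kcal/mol.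

Next I ask about each new bond on its own. Where on the path does each reach the midpoint of its change? For the carbon-carbon bond, C2-C7 is half changed at 49% of the stretch of the path in which the bonds change. For the carbon-oxygen bond, O4-C8 is half changed at 66% of that stretch.

Now I go on to the product end. There I look at the same two bonds again, and at where the energy stands against the complex I started from. At this end, 98% into the stretch of the path in which the bonds change, the electronic energy at B3LYP-D3(BJ)/def2-SVP in the gas phase stands at 17.9 kcal/mol below the complex of the two partners; C2-C7 is 1.56 Å long (bond order 0.97), O4-C8 is 1.60 Å long (0.83).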